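Here on the board is our structure: `O=C(NC1CN(C2[CH2:5][N:3]([C:1]([c:4]3c(Cl)c4ccc(C(F)(F)F)cc4[s:2]3)=[O:6])[CH2:7]2)C1)c1nccs1` We start at the thiazole at the far end, whose carbon between sulfur and nitrogen carries a carboxamide. Its nitrogen bonds to a carbon of an azetidine, and that ring's nitrogen bonds in turn to the far carbon of a second azetidine. The ring nitrogen of this second azetidine is N3, held between the methylene groups C5 and C7. N3 bonds to the carbonyl carbon C1, which holds O6 and reaches C4 of a benzothiophene; S2 sits in that ring beside C4, chlorine on the other neighbouring carbon, and a trifluoromethyl group on the benzene ring. The bond we watch is C1-N3. No bond forms or breaks: this is a turn about the bond from carbon to nitrogen in a tertiary amide. Our numbers have one origin. Both energies and geometries are those of OrbMol v2 (a neural network potential).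

The forecaster began from the fact that C1-N3 joins a carbonyl carbon to the nitrogen of an azetidine, and took the cost of turning to be mainly the loss of the electron sharing between that nitrogen and the carbonyl. C5 and C7 looked like ring methylene groups related by a near mirror, so the turn seemed to swap almost identical positions, leaving only remote folding and the uneven aryl edges, with S2 on one side and the chlorine-bearing carbon on the other, to tell the ends apart. The strained ring seemed to favour a somewhat pyramidal nitrogen with weaker overlap, and the electron-rich benzothiophene seemed to compete in donating to the carbonyl, even when partly turned aside by its chlorine, so the barrier was placed below that of an ordinary dialkyl amide. The chlorine also appeared to strain the planar amide, a strain the saddle point relieved, while the pinned-back methylenes offered little clash and the gas phase gave no polar surroundings to support the planar form. At the transition state the forecaster pictured the nitrogen pyramidalising and giving up its partial double bond, with C1-N3 stretching.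

Now we go to the calculation. The potential was built to copy ωB97M-V with def2-TZVPD. We follow the atoms first. C7 and C5 trade places: C7 is on the side of O6 in the form it leaves, C5 in the form it reaches. The drawing makes C7 and C5 equivalent: the two ends differ only in how the rest is folded. The dihedral angle O6-C1-N3-C7 runs from about -5° through 44° at the saddle point to about -150°. The dihedral angle O6-C1-N3-C5 reads -62° at the saddle, against about -135° in the form it leaves and about -20° in the form it reaches. At the saddle point both groups on N3 lean toward O6, one on each face of the carbonyl plane. C1-N3 goes from 1.36 Å through 1.43 Å at the saddle point to 1.35 Å. The guess of 1.44 Å for the axis at the transition state proved 0.01 Å too long. The total of the bond angles around N3 moves from 347° through about 325° at the saddle point to 345°. In the form it leaves C1-O6 is 1.21 Å, at the transition state 1.20 Å, in the form it reaches 1.22 Å. What else moves? The group joined through C1-C4 turns as well. The twist about C1-C4 (zero when flat) goes from about 35° in the form it leaves to about 0° at the saddle point and to about 40° in the form it reaches.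

Let us turn from shape to energy. The zero is the starting minimum, in gas-phase electronic energy, save where noted. The path climbs over a barrier of 6.4 kcal/mol in electronic energy. One initial conformer underlies the barrier. The guess for the barrier in electronic energy, 12.5 kcal/mol, lay 6.1 kcal/mol too high. Counted from the start, the final form is 10.0 kcal/mol lower in electronic energy. The guess for the end minus the start in electronic energy, 0.2 kcal/mol, was 10.2 kcal/mol too high. Our profile also holds a barrier of 16.4 kcal/mol in electronic energy for the way back. Adding thermal terms, we arrive at 6.8 kcal/mol as the free energy of activation at 298 K (low modes after Grimme). The free energy of the step at 298 K comes to -9.9 kcal/mol. Only one of the two paths over the top was followed.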